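The forecaster's first thought on seeing `C=CC(N)(O)CCC` was that this should be a fragmentation in which everything happens in one closed loop. Before going into that reasoning, here is what the drawn structures say. The labelled reaction is `CCC[C:8](N)([OH:3])[CH:9]=[CH2:5]>>CCC[C:8](N)=[O:3].[CH:5]#[CH:9].[H][H]`. C8 carries the propyl chain, the amino group, the hydroxyl group and the vinyl group. On the product side there are three molecules: the amide `CCC[C:8](N)=[O:3]`, the alkyne `[CH:5]#[CH:9]` and dihydrogen `[H][H]`. To get there, O3-H3 breaks, C5-H5 breaks and C8-C9 breaks, while H3-H5 forms. In the drawings C8-O3 rises to a double bond, and the vinyl double bond becomes a triple bond. The reacting atoms O3, H3, H5, C5, C9 and C8 make a ring of six.

Now the forecast. The forecaster reasoned that losing dihydrogen from a single molecule should be costly. It reasoned that both hydrogens would be strongly bound to their old partners, so that the new bond between them could form only once both old bonds were well stretched. The forecaster concluded that not much bonding would be recovered at the saddle point. It thought that the amino group would help by pushing electron density toward the new carbonyl group, and that this would steady a partial positive charge on C8. The forecaster pictured the propyl chain as a spectator. It expected the carbon-carbon bond to need stretching well beyond its normal length. It guessed that the bond between the two hydrogens would be longer than in dihydrogen itself but largely made. The forecaster judged that bond breaking would be roughly midstream, so it expected a central transition state.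

What does the saddle point look like? The calculation gives H3-H5 at 0.90 Å and C5-H5 at 1.53 Å and C8-C9 at 2.29 Å and O3-H3 at 1.34 Å at the transition state. For the bonding behind these distances a convention is needed: charges are IAO charges and bond orders are Wiberg bond orders in the IAO basis, at B3LYP-D3(BJ)/def2-SVP on the data set's geometries. The three breaking bonds come out with an O3-H3 bond order of 0.34 at the transition state, a C5-H5 bond order of 0.33 and a C8-C9 bond order of 0.28. The new bond shows an H3-H5 bond order of 0.51. The two bonds that build up multiple character show a C8-O3 bond order of 1.42 and a C9-C5 bond order of 2.51. On how far the set has come: on average the four forming and breaking bonds stand at 62% of their change in bond order. On the hydrogens' old partners: C5-H5 and O3-H3 are about equally far along at the transition state. The calculation also gives a synchronicity of 0.93 at the transition state. For the charges at the new carbonyl group the calculation gives C8 with a charge of 0.41 e at the transition state and O3 with a charge of -0.46 e.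

Next comes the question of how high the hill is. A word on bookkeeping: barriers are counted from the reactant as the data set optimised it on its own; unless something else is named they are given in electronic energy, in the gas phase, at B3LYP-D3/TZVP. The energies are the RGD1 data set's own, at B3LYP-D3/TZVP; the set assigned the saddle point to this reaction with a trained classifier and reports no path followed from it at a DFT level; bond orders and charges are ours, at B3LYP-D3(BJ)/def2-SVP on the data set's geometries. For the forward direction the calculation gives a barrier in electronic energy at B3LYP-D3/TZVP in the gas phase (above the reactant as the data set optimised it on its own) that comes to 86.3 kcal/mol. Between the two sides it gives a 41.8 kcal/mol reaction energy in electronic energy at B3LYP-D3/TZVP in the gas phase (between the molecules of the two sides, each as the data set optimised it on its own). For the way back it gives a reverse barrier in electronic energy at B3LYP-D3/TZVP in the gas phase (above the separate products, each as the data set optimised it on its own) that comes to 44.5 kcal/mol.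

That leaves the four items to be checked one by one. On the barrier: the blind forecast of 72.0 kcal/mol for the barrier in electronic energy at B3LYP-D3/TZVP in the gas phase (above the reactant as the data set optimised it on its own) came out 14.3 kcal/mol too low. On the new bond between the hydrogens: the blind forecast of 1.00 Å for H3-H5 at the transition state came out 0.10 Å too long, which counts as a hit. On the carbon-carbon bond: the forecast of 2.10 Å for C8-C9 came out 0.19 Å too short. On the place of the saddle point between the two sides: the blind forecast that the transition state would be central does not hold: the transition state is late.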